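`c1coc([CH2:7]/[CH:11]=[CH:10]\[CH:3]=[CH:2]/[CH:9]=[CH2:4])c1>>c1coc(/[CH:7]=[CH:11]/[CH:10]=[CH:3]\[CH:2]=[CH:9]/[CH3:4])c1`

`Fc1ccc([CH2:7]/[CH:11]=[CH:10]\[CH:3]=[CH:2]/[CH:9]=[CH2:4])cc1>>Fc1ccc(/[CH:7]=[CH:11]/[CH:10]=[CH:3]\[CH:2]=[CH:9]/[CH3:4])cc1`

One class holds both reactions shown: taken from left to right as drawn, either one is a [1,7]-sigmatropic hydrogen shift.

The single change between the two structures is the ring on C7: the 2-furyl member carries a 2-furyl group there, and the 4-fluorophenyl member carries a 4-fluorophenyl group. The left-hand side of each reaction is an open chain of seven carbons, running C7, C11, C10, C3, C2, C9, C4. At one end of this chain, C7 is a saturated carbon holding the ring and H7; at the other end, C4 is a methylene carbon. The right-hand side of each reaction is an isomer with the same carbon chain. Its C4 end is now a methyl group, with H7 attached, and its C7 holds the ring and one hydrogen.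

The same bonds change in both members. The H7-C4 bond forms and the H7-C7 bond breaks. C7-C11, C10-C3 and C2-C9 each rise to a double bond. C11-C10, C3-C2 and C9-C4 each drop to a single bond.

The changed group sits directly on C7, an atom whose bonds change, on both sides of each reaction. On the left-hand side, that carbon bears H7; on the right-hand side, it is a carbon of the new C7-C11 double bond.

Two reaction energies within 1.0 kcal/mol of each other are too close to call; otherwise the more negative one is named as the lower; only the level changes; the reaction energies stay electronic and in the gas phase; both reaction energies are defined alike: the difference between the reactant and the product, each at its lowest located minimum, with the left-hand side subtracted; the structures of reactants and products were optimised once, at B3LYP-D3(BJ)/def2-SVP, and both levels use them.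

At B3LYP/def2-SVP the 2-furyl member shows a reaction energy of -11.2 kcal/mol, the 4-fluorophenyl member one of -8.7 kcal/mol; the 2-furyl member's reaction energy is the lower of the two, by 2.5 kcal/mol.

At B3LYP-D3(BJ)/def2-SVP, -10.3 kcal/mol is computed as the reaction energy of the 2-furyl member, -7.8 kcal/mol as that of the 4-fluorophenyl member; the difference comes to 2.5 kcal/mol, and the lower value belongs to the 2-furyl member.

On paper, the 4-fluorophenyl member's reaction forwards and the 2-furyl member's backwards add up to an exchange, whose energy is the 4-fluorophenyl member's reaction energy less the 2-furyl member's.

From B3LYP/def2-SVP to B3LYP-D3(BJ)/def2-SVP, +0.9 kcal/mol is the shift of the 2-furyl member's reaction energy and +0.9 kcal/mol that of the 4-fluorophenyl member's; the difference is +2.5 kcal/mol both times: unchanged to the tenth.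

In this class, where 164 pairs of 66 reactions are counted, by size, reaction energies shift by 1.1 kcal/mol in the median and differences change by 0.3 kcal/mol; eight in ten differences change by no more than 0.7 kcal/mol; a lower member can be named at B3LYP/def2-SVP in 92 pairs: at B3LYP-D3(BJ)/def2-SVP the same member is lower in 82, the other in none, and the call is too close in 10; that count includes this pair.

For a pair of the class that was not counted, no correction is applied: the difference at B3LYP/def2-SVP is taken over at B3LYP-D3(BJ)/def2-SVP, and eight times out of ten that misses by 0.7 kcal/mol or less; of the 92 ranked pairs the ranking survives in 82; one reaction energy alone shifts by 1.1 kcal/mol in the median, at least double the 0.3 kcal/mol of a difference; the accuracy of either level is not what these counts test.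

The rule holds exactly here: the difference is the same to the tenth at both settings; the ranking is the same both times: the 2-furyl member lies lower at B3LYP/def2-SVP and at B3LYP-D3(BJ)/def2-SVP.

How often such an estimate holds was counted on some computed cases of the class; for further cases it may hold less often.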